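The groups at the reacting atoms can be read straight off the drawing: `C1COC([C:9]#[N+:4][S-:1])O1.C/[N:7]=[CH:6]/CC(F)(F)F>>C[N:7]1[S:1][N:4]=[C:9](C2OCCO2)[C@H:6]1CC(F)(F)F`. C9 carries a carbon bonded to two ring oxygens and one hydrogen. That carbon is part of a five-membered ring of three carbons and two oxygens. C6 carries a hydrogen and a methylene group capped by a trifluoromethyl group, and N7 carries a methyl group.

As drawn, from left to right, this step is a 1,3-dipolar cycloaddition of a nitrile sulfide to an imine. This way round is one of two ways in which these two partners could add; calculation alone does not settle which way such partners take in an experiment.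

The nitrile sulfide partner is `C1COC([C:9]#[N+:4][S-:1])O1`. In it, C9 is triple-bonded to N4, N4 bears the formal plus charge and S1 bears the formal minus charge. The imine partner is `C/[N:7]=[CH:6]/CC(F)(F)F`, with C6 double-bonded to N7. The right-hand side is one molecule, `C[N:7]1[S:1][N:4]=[C:9](C2OCCO2)[C@H:6]1CC(F)(F)F`. This product contains a new five-membered ring of one sulfur, two nitrogens and two carbons.

Two bonds form and none breaks: C9-C6 is a new bond between the two carbons, and S1-N7 is a new bond between the sulfur and the imine nitrogen. C9-N4 drops to a double bond, and C6-N7 drops to a single bond. The formal charges on N4 and S1 are gone from the product. S1 now sits between two nitrogens, N4 and N7. C9 is bonded to C6 and to the ring carbon with its two oxygens. C6 is drawn as a stereocentre, bearing a hydrogen, the methylene group, C9 and N7.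

Each reaction energy is taken between the separate, relaxed molecules of the two sides; the comparison is of electronic energies in the gas phase; the two levels differ in how the energy is computed, not in the structures: the geometries are those of B3LYP-D3(BJ)/def2-SVP. This step's reaction energy is -35.5 kcal/mol at B3LYP-D3(BJ)/def2-SVP and -31.2 kcal/mol at B3LYP-D3(BJ)/def2-TZVP: the reaction energy shifts by +4.3 kcal/mol. Among the 71 steps counted for this class, the shift has a median of +5.2 kcal/mol, eight of ten from +3.8 kcal/mol to +6.6 kcal/mol; this step is not among those counted; it lies inside that span. For a further step of this class, its reaction energy at B3LYP-D3(BJ)/def2-SVP plus 5.2 kcal/mol stands for the one at B3LYP-D3(BJ)/def2-TZVP, give or take 1.4 kcal/mol, that span's farthest reach from its median; such a margin covers the move from one level to the other and says nothing of the error left at the second. Worked on this step, -35.5 kcal/mol plus 5.2 kcal/mol makes -30.3 kcal/mol; the calculation at B3LYP-D3(BJ)/def2-TZVP has -31.2 kcal/mol; the two values lie 0.9 kcal/mol apart, inside the margin; without the median shift the two values lie 4.3 kcal/mol apart. For steps of this kind the more reliable ωB97M-V/def2-TZVP puts the reaction energy about 11 kcal/mol lower than B3LYP-D3(BJ)/def2-TZVP does, which would make it about -42 kcal/mol for this step.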